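`CC(=O)OC[S:2]C.CC(C)[C:3](=[O:4])[O:5][OH:1]`

The sulfur S2 in `CC(=O)OC[S:2]C` carries a methyl group on one side and a methylene group on the other, and that methylene group bears an acetyloxy group. In `CC(C)[C:3](=[O:4])[O:5][OH:1]`, O1 carries H1 and is bonded to O5. O5 is bonded to the carbonyl carbon C3, and C3 also holds the carbonyl oxygen O4 and an isopropyl group.

Which bonds have to change? The step as drawn is `CC(=O)OC[S:2]C.CC(C)[C:3](=[O:4])[O:5][OH:1]>>CC(=O)OC[S@@:2](C)=[O:1].CC(C)[C:3]([OH:4])=[O:5]`. S2-O1 forms and H1-O4 forms, while O1-H1 breaks and O1-O5 breaks: two bonds form and two break. O5-C3 rises to a double bond and C3-O4 drops to a single bond. The step drawn here, read from left to right, is an oxidation of a sulfide or thiophene at sulfur by a peracid.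

How high is the barrier of this step, and how far does the number differ from level to level? The saddle point and the minima on both sides were optimised at B3LYP-D3(BJ)/def2-SVP, and each other level here is a single point on those structures. The level is B3LYP-D3(BJ)/def2-SVP in the gas phase and the energies are given in electronic energy, unless something else is named; a barrier is counted from the separated molecules.

What does a new functional on the same basis set do to the barrier? Set against B3LYP-D3(BJ)/def2-SVP, PBE0-D3(BJ)/def2-SVP//B3LYP-D3(BJ)/def2-SVP raises the barrier, counted from the separated molecules, by 4.3 kcal/mol, both in electronic energy in the gas phase.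

What does a change of both functional and basis set do to the barrier? Set against B3LYP-D3(BJ)/def2-SVP, ωB97M-V/def2-TZVP//B3LYP-D3(BJ)/def2-SVP raises the barrier, counted from the separated molecules, by 13.4 kcal/mol, both in electronic energy in the gas phase.

With the shifts settled, what are the barriers themselves? Keeping the structures of the saddle point and of the minima on both sides as B3LYP-D3(BJ)/def2-SVP gave them, the barrier in electronic energy above the separated molecules in the gas phase is 1.8 kcal/mol at B3LYP-D3(BJ)/def2-SVP, 6.1 kcal/mol at PBE0-D3(BJ)/def2-SVP and 15.2 kcal/mol at ωB97M-V/def2-TZVP.

What does the whole step release between the separate molecules of its two sides, level by level? The geometry's own level comes to a reaction energy of -28.8 kcal/mol in electronic energy between the separate, relaxed molecules of the two sides at B3LYP-D3(BJ)/def2-SVP in the gas phase. Next comes a reaction energy of -29.1 kcal/mol in electronic energy between the separate, relaxed molecules of the two sides at PBE0-D3(BJ)/def2-SVP//B3LYP-D3(BJ)/def2-SVP in the gas phase. The third entry is a reaction energy of -39.8 kcal/mol in electronic energy between the separate, relaxed molecules of the two sides at ωB97M-V/def2-TZVP//B3LYP-D3(BJ)/def2-SVP in the gas phase.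

How high is the saddle point once the two partners have met? The step faces a barrier in electronic energy above the complex of the two partners at B3LYP-D3(BJ)/def2-SVP in the gas phase that comes to 14.9 kcal/mol. Counted from the complex of the two partners the barrier in electronic energy at B3LYP-D3(BJ)/def2-SVP in the gas phase is 13.1 kcal/mol higher than counted from the separated molecules. Keep basis-set superposition in mind: with a double-zeta basis, partners that sit close use each other's basis functions, so the complex and the saddle point both come out a few kcal/mol too low relative to the separated molecules.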